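`CCC(=O)[N-:3][N+:2](C)=[CH2:8].FC[C:9]#[CH:5]`

Two bonds have to be made, C8-C9 and N3-C5, and you can read both from the reaction as drawn: `CCC(=O)[N-:3][N+:2](C)=[CH2:8].FC[C:9]#[CH:5]>>CCC(=O)[N:3]1[N:2](C)[CH2:8][C:9](CF)=[CH:5]1`. The step drawn here, read from left to right, is a 1,3-dipolar cycloaddition of an azomethine imine to an alkyne. What are the two molecules? One holds a chain of three atoms: N3, N2 and C8. N3 carries the formal negative charge and a propanoyl group, bonded through its carbonyl carbon. N2 carries the formal positive charge and a methyl group, and it is double-bonded to C8, a methylene end. The other molecule is a terminal alkyne: C5 bears one hydrogen, and C9 bears a fluoromethyl group. Which atom meets which? The methylene carbon C8 bonds to C9, the alkyne carbon with the fluoromethyl group, and N3 bonds to C5, the alkyne carbon with the hydrogen. What happens to the multiple bonds? The C8-N2 double bond drops to a single bond, and the C9-C5 triple bond becomes a double bond. New in the product is a five-membered ring of N3, N2, C8, C9 and C5, and both formal charges are gone. Gas phase, electronic energies, barriers from the separated molecules; the geometries come from B3LYP-D3(BJ)/def2-SVP. This step's barrier is 10.2 kcal/mol at M06-2X/def2-TZVP and 9.6 kcal/mol at ωB97M-V/def2-TZVP: it moves by -0.6 kcal/mol. The moves of 392 steps computed alike in its class have the median -1.1 kcal/mol; the middle eight tenths reach from -1.6 kcal/mol to -0.5 kcal/mol: this step lies inside that span. On a next step computed alike the M06-2X/def2-TZVP barrier and the class's median together estimate the barrier that ωB97M-V/def2-TZVP would give, allowance 0.6 kcal/mol: for eight of ten or more of the counted steps the allowance was enough. Before anything is added, this step's two barriers stand 0.6 kcal/mol apart; the median puts the sum at 9.1 kcal/mol, a distance of 0.5 kcal/mol: within the allowance. This step does not belong to the 392 steps counted.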